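What happens, bond by bond, in this step: `CC[c:5]1nc[cH:6][n:9][n:4]1.Clc1cccc([C:2]#[CH:3])c1>>CC[c:5]1nc[cH:6][c:2](-c2cccc(Cl)c2)[cH:3]1.[N:9]#[N:4]`?

Start with the bonds that have to be made and broken. C5-C3 and C6-C2 form, and C5-N4 and N9-C6 break. Here partner A is `CC[c:5]1nc[cH:6][n:9][n:4]1`, which bears N4, C5, C6 and N9, and partner B is `[CH:3]#[C:2]c1cccc(Cl)c1`, which bears C2 and C3. The step drawn here, read from left to right, is a Diels-Alder reaction of a triazine or pyridazine with an alkyne in which dinitrogen leaves in the same kinetic step. From the saddle point the path followed at this level leads down to the aromatic ring and dinitrogen and passes the bicyclic adduct's geometry without stopping at a minimum.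

Now read the drawing around those atoms. Partner A is a six-membered ring. Between C5 and C6 lie N4 and N9 on one side, and a nitrogen and a carbon on the other. An ethyl group sits on C5 and a hydrogen on C6. In partner B, the chlorophenyl ring sits on C2 and a hydrogen on C3. The new bonds therefore join the ethyl-bearing carbon to the hydrogen-bearing end of the triple bond, and the hydrogen-bearing ring carbon to the aryl-bearing end. N4 and N9 stay bonded to each other and leave as dinitrogen.

That leaves several open questions. How long are the four bonds at the saddle point? How far has each one come? Which partner gives electrons? How high is the climb, and where does the step end?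

Take the lengths. The ring bonds that must break begin with C5-N4 measuring 1.34 Å at the reactant end of the path and N9-C6 measuring 1.33 Å. The optimised saddle point has C5-C3 at 2.06 Å and C6-C2 at 2.27 Å and C5-N4 at 1.40 Å and N9-C6 at 1.37 Å at the transition state.

How far has each bond travelled on its way? For this, by bond order is meant the Wiberg bond order in the IAO basis, by charge the IAO charge, at B3LYP-D3(BJ)/def2-SVP. Among the forming bonds, C5-C3 stands at 29% of its change in bond order at the transition state, and C6-C2 stands at 21% of its change in bond order. Among the breaking bonds, C5-N4 stands at 18% of its change in bond order, and N9-C6 stands at 14% of its change in bond order. The four forming and breaking bonds have made 20% of their change in bond order on average, and the transition state is early.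

What about the sequence of events? Along the path C5-C3 changes before C5-N4, and along the path N9-C6 lags behind C6-C2. The path runs in two stages through a single transition state, with no minimum between them.

The motion across the saddle point can be read from its a single imaginary frequency of 501i cm-1. Of the stretching of the four forming and breaking bonds in the imaginary mode, C5-C3 makes up 56%, and of the stretching of the four forming and breaking bonds in the imaginary mode, C6-C2 makes up 41%.

Which way do the electrons go? The frontier orbitals offer two pairings, and the gap from the HOMO of partner A to the LUMO of partner B at B3LYP-D3(BJ)/def2-SVP, 5.0 eV, is larger than the gap from the HOMO of partner B to the LUMO of partner A at B3LYP-D3(BJ)/def2-SVP, 4.6 eV. Counting charge by partner, partner B has given up 0.05 e of charge at the transition state, and partner A has taken up 0.05 e of charge at the transition state.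

Now for the height of the climb. In what comes next, energies are given in free energy (harmonic, 1 M) at ωB97M-V/def2-TZVP//B3LYP-D3(BJ)/def2-SVP in the gas phase and a barrier is counted from the separated molecules, unless something else is named. The calculation gives a 35.3 kcal/mol barrier at ωB97M-V/def2-TZVP//B3LYP-D3(BJ)/def2-SVP in the gas phase, in free energy (harmonic, 1 M), above the separated molecules.

The step ends in `CCc1cc(-c2cccc(Cl)c2)ccn1` and `N#N`, with a -95.5 kcal/mol reaction energy at ωB97M-V/def2-TZVP//B3LYP-D3(BJ)/def2-SVP in the gas phase, in free energy (harmonic, 1 M), between the separate, relaxed molecules of the two sides.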